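Read the drawing first: `C=[C:2]1[O:4][C:7](=O)[C@:8]1(C)C(=O)OCC>>C=[C:2]=[O:4].CCOC(=O)[C:8](C)=[C:7]=O`. On the left stands a four-membered ring of C2, O4, C7 and C8. C2 carries a methylene end, C7 carries a carbonyl oxygen, and C8 carries a methyl group and an ethyl ester group. Two bonds break, C8-C2 and C7-O4. C8-C7 rises to a double bond, and O4-C2 rises to a double bond. C2 and O4 leave with the methylene end as `C=C=O`, and C8 and C7 leave with the methyl and ester groups as `CCOC(=O)C(C)=C=O`. The step drawn here, read from left to right, is a [2+2] cycloreversion of a 4-alkylidene beta-lactone to two ketenes.

The saddle point and the minima on both sides were optimised at B3LYP-D3(BJ)/def2-SVP in gas phase, and every other level here is a single point on those geometries. In the transition state, the carbonyl of the ethyl ester group is s-trans to the forming C8-C7 double bond. If I quote a barrier for this step, how high is it, and how much hangs on the level I pick? And what does the reaction energy come to at each level?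

To start, unless something else is named, an energy here is an electronic energy at B3LYP-D3(BJ)/def2-SVP in the gas phase, and a barrier is counted from the reactant at its lowest located minimum. The calculation opens with a barrier in electronic energy above the reactant at its lowest located minimum at B3LYP-D3(BJ)/def2-SVP in the gas phase that comes to 47.2 kcal/mol. The next single point gives a barrier in electronic energy above the reactant at its lowest located minimum at B3LYP/def2-SVP//B3LYP-D3(BJ)/def2-SVP in the gas phase that comes to 49.0 kcal/mol. A change of basis set alone brings a barrier in electronic energy above the reactant at its lowest located minimum at B3LYP-D3(BJ)/6-31G(d)//B3LYP-D3(BJ)/def2-SVP in the gas phase that comes to 47.2 kcal/mol. A different functional and basis set give a barrier in electronic energy above the reactant at its lowest located minimum at M06-2X/6-311+G(d,p)//B3LYP-D3(BJ)/def2-SVP in the gas phase that comes to 48.2 kcal/mol. The remaining level gives a barrier in electronic energy above the reactant at its lowest located minimum at ωB97X-D/def2-TZVP//B3LYP-D3(BJ)/def2-SVP in the gas phase that comes to 49.8 kcal/mol.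

Now the reaction energies. The geometry's own level comes out with a 21.3 kcal/mol reaction energy in electronic energy between the separate, relaxed molecules of the two sides at B3LYP-D3(BJ)/def2-SVP in the gas phase. The next single point has a 16.2 kcal/mol reaction energy in electronic energy between the separate, relaxed molecules of the two sides at B3LYP/def2-SVP//B3LYP-D3(BJ)/def2-SVP in the gas phase. The change of basis set brings a 22.2 kcal/mol reaction energy in electronic energy between the separate, relaxed molecules of the two sides at B3LYP-D3(BJ)/6-31G(d)//B3LYP-D3(BJ)/def2-SVP in the gas phase. The different functional and basis set give a 20.1 kcal/mol reaction energy in electronic energy between the separate, relaxed molecules of the two sides at M06-2X/6-311+G(d,p)//B3LYP-D3(BJ)/def2-SVP in the gas phase. The remaining level gives a 20.2 kcal/mol reaction energy in electronic energy between the separate, relaxed molecules of the two sides at ωB97X-D/def2-TZVP//B3LYP-D3(BJ)/def2-SVP in the gas phase.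

How large is each gap in the barrier, set against the geometry's own level? Take the levels in the same order. To begin, in electronic energy in the gas phase, the change from B3LYP-D3(BJ)/def2-SVP to B3LYP/def2-SVP//B3LYP-D3(BJ)/def2-SVP raises the barrier, counted from the reactant at its lowest located minimum, by 1.8 kcal/mol. For the change of basis set, in electronic energy in the gas phase, the change from B3LYP-D3(BJ)/def2-SVP to B3LYP-D3(BJ)/6-31G(d)//B3LYP-D3(BJ)/def2-SVP moves the barrier, counted from the reactant at its lowest located minimum, by 0.0 kcal/mol, which counts as about the same. For the next pairing of functional and basis set, in electronic energy in the gas phase, the change from B3LYP-D3(BJ)/def2-SVP to M06-2X/6-311+G(d,p)//B3LYP-D3(BJ)/def2-SVP moves the barrier, counted from the reactant at its lowest located minimum, by 1.0 kcal/mol, which counts as about the same. Finally, in electronic energy in the gas phase, the change from B3LYP-D3(BJ)/def2-SVP to ωB97X-D/def2-TZVP//B3LYP-D3(BJ)/def2-SVP raises the barrier, counted from the reactant at its lowest located minimum, by 2.6 kcal/mol.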